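`[CH2:4]=[O+:3][O-:7].CC(=O)O[CH:6]=[CH2:5]>>CC(=O)O[C@@H:6]1[O:7][O:3][CH2:4][CH2:5]1`

`[CH2:4]=[O+:3][O-:7].C1CC1[CH:6]=[CH2:5]>>C1CC1[C@H:6]1[O:7][O:3][CH2:4][CH2:5]1`

The pair shown is made of two reactions of a single class: from left to right as drawn, a 1,3-dipolar cycloaddition of a carbonyl oxide to an alkene each time.

The single change between the two structures is the group on C6: an acetoxy group, bound through its ester oxygen, in the acetoxy member, and a cyclopropyl group, bound through a ring carbon, in the cyclopropyl member. On the left-hand side of each reaction stand two separate molecules: the carbonyl oxide, with atoms C4, O3 and O7, and the alkene, with atoms C5 and C6. On the right-hand side stands one molecule with a five-membered ring. The right-hand side has two bonds that the left-hand side lacks, C4-C5 and O7-C6. C4-O3 drops to a single bond, C5-C6 drops to a single bond, and the formal charges on O3 and O7 are gone. In both members the changed group sits directly on C6, an atom whose bonds change: on the left-hand side on a carbon of the alkene double bond, on the right-hand side on the ring carbon bonded to O7 and C5.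

Neither kind of energy has structures of its own: structures and harmonic frequencies are those of B3LYP-D3(BJ)/def2-SVP; only the kind of energy changes; level and medium stay B3LYP-D3(BJ)/def2-SVP and the gas phase; two reaction energies within 1.0 kcal/mol of each other are too close to call; otherwise the more negative one is named as the lower; for both members the reaction energy is taken between the separate, relaxed molecules of the two sides, right-hand side less left-hand side; in the zero-point-corrected energy each molecule's electronic energy is raised by the zero-point energy of its harmonic vibrations. In electronic energy, -72.4 kcal/mol is computed as the reaction energy of the acetoxy member, -69.2 kcal/mol as that of the cyclopropyl member; the acetoxy member's reaction energy is the lower of the two, by 3.2 kcal/mol. The reaction energies in the zero-point-corrected energy are -67.0 kcal/mol (the acetoxy member) and -63.7 kcal/mol (the cyclopropyl member), so that the acetoxy member lies 3.3 kcal/mol lower. Subtracting the acetoxy member's reaction energy from the cyclopropyl member's gives the energy of a formal exchange: the cyclopropyl member's reaction forwards, the acetoxy member's backwards. The shifts from electronic energy to the zero-point-corrected energy are +5.4 kcal/mol (the acetoxy member) and +5.5 kcal/mol (the cyclopropyl member): the difference goes from +3.2 kcal/mol to +3.3 kcal/mol, a change of 0.1 kcal/mol. The count for this class covers 196 pairs built from 175 reactions: by size, reaction energies shift by 5.2 kcal/mol in the median and differences change by 0.2 kcal/mol; eight in ten differences change by no more than 0.4 kcal/mol; 136 pairs can be ranked in electronic energy, and in the zero-point-corrected energy the ranking is unchanged in 130, reversed in none and lost, as too close, in 6; this pair is part of that count. Given a further pair from this class, take the difference in the zero-point-corrected energy to be its value in electronic energy: within 0.4 kcal/mol of that value eight times out of ten; the ranking is kept in 130 of 136 ranked pairs; for a single reaction energy the median shift is 5.2 kcal/mol, two times the difference's 0.2 kcal/mol or more; whether the harmonic treatment is right in itself, these counts do not say. The rule, applied to this pair, misses by 0.1 kcal/mol, within the 0.4 kcal/mol allowed; the acetoxy member stays the lower member, in electronic energy and in the zero-point-corrected energy.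

How often such an estimate holds was counted on some computed cases of the class; for further cases it may hold less often.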